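Student: How high is the barrier when these two molecules join, and what does the transition state look like?

Tutor: Seeing `Fc1ccc([C:7]([CH:9]=[CH2:8])=[CH2:2])cc1.O=[N+]([O-])[C:3]#[C:6]C(F)(F)F>>O=[N+]([O-])[C:3]1=[C:6](C(F)(F)F)[CH2:8][CH:9]=[C:7](c2ccc(F)cc2)[CH2:2]1`, the forecaster thought that the nitro group on C3 would make the alkyne strongly electrophilic. The step drawn here, read from left to right, is a Diels-Alder reaction with an alkyne as the dienophile. Partner A is `[CH2:8]=[CH:9][C:7](=[CH2:2])c1ccc(F)cc1`, which bears C2, C7, C8 and C9, and partner B is `O=[N+]([O-])[C:3]#[C:6]C(F)(F)F`, which bears C3 and C6.

Let us stay with that forecaster a while, and walk through the reasoning one thought at a time. The forecaster reasoned that C2, next to the aryl-bearing C7, would be the better nucleophilic end of partner A. It reasoned that C6 would be the most electrophilic carbon of partner B, with the trifluoromethyl group adding further pull. The forecaster concluded that C8-C6 should be the more advanced bond at the transition state. It concluded that C2-C3 should stay longer, since C3 should be the less electrophilic carbon. The forecaster argued that an alkyne should suffer from poorer geometric overlap, but that the nitro and trifluoromethyl groups should lower the barrier considerably. It thought that the aryl group should help partner A as well. The forecaster judged that strong activation and an exothermic ring closure would place the transition state early.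

Now set those thoughts aside and look at what the drawing itself says. C2 and C8 are the two methylene ends of partner A, C7 carries the fluorinated aryl ring, and C9 bears one hydrogen. C3 carries the nitro group and C6 carries the trifluoromethyl group. Two bonds form, C8-C6 and C2-C3, and they close a six-membered ring. In the product, C9-C7 rises to a double bond, while C8-C9 and C7-C2 each drop to a single bond. C6-C3 goes from triple to double.

What does the saddle point between the two sides look like? The calculation locates it with a single imaginary frequency of 275i cm-1. The path runs in one stage. Take the bond that joins C8 to C6. The optimised structure has a C8-C6 distance of 2.46 Å at the transition state. The forecast of 2.15 Å for C8-C6 was 0.31 Å too short. Now the bond that joins C2 to C3, where the structure has a C2-C3 distance of 2.36 Å. The forecast of 2.55 Å for C2-C3 was 0.19 Å too long. For scale, the path ends with a C8-C6 distance of 1.51 Å at the product end of the path and a C2-C3 distance of 1.50 Å.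

How far have the bonds come at the saddle point? Bond orders are Wiberg bond orders in the IAO basis and charges are IAO charges, at B3LYP-D3(BJ)/def2-SVP. The two new bonds show C8-C6 with a bond order of 0.20 at the transition state and C2-C3 with a bond order of 0.21. C8-C6 has made 19% of its change in bond order, and C2-C3 has made 20% of its change in bond order. C2-C3 and C8-C6 are about equally far along at the transition state, and the calculation gives a synchronicity of 0.97 at the transition state. On average the two forming bonds stand at 20% of their change in bond order at the transition state. The blind forecast that the transition state would be early holds: the saddle point is early. Inside partner A, the same structure carries C9-C7 with a bond order of 1.21 at the transition state, C8-C9 with a bond order of 1.67 and C7-C2 with a bond order of 1.58. Partner B carries C6-C3 with a bond order of 2.47.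

What about the orbitals that meet? Partner A has the HOMO of partner A at -6.3 eV at B3LYP-D3(BJ)/def2-SVP, and partner B has the LUMO of partner B at -3.7 eV at B3LYP-D3(BJ)/def2-SVP. The other pairing uses the HOMO of partner B at -8.9 eV at B3LYP-D3(BJ)/def2-SVP and the LUMO of partner A at -1.3 eV at B3LYP-D3(BJ)/def2-SVP. The gap from the HOMO of partner B to the LUMO of partner A at B3LYP-D3(BJ)/def2-SVP, 7.6 eV, is larger than the gap from the HOMO of partner A to the LUMO of partner B at B3LYP-D3(BJ)/def2-SVP, 2.5 eV.

Energies come in now: the level is PBE0-D3(BJ)/def2-TZVP//B3LYP-D3(BJ)/def2-SVP in the gas phase, the energies are given in electronic energy and a barrier is counted from the separated molecules, unless something else is named. What does it cost to bend each molecule into shape? The bill opens with 9.4 kcal/mol of electronic energy to distort partner A into its transition-state shape at B3LYP-D3(BJ)/def2-SVP in the gas phase. Next to it stands 10.1 kcal/mol of electronic energy to distort partner B into its transition-state shape at B3LYP-D3(BJ)/def2-SVP in the gas phase. Against those two costs the calculation places an electronic interaction energy of -19.4 kcal/mol between the two distorted partners at the transition state at B3LYP-D3(BJ)/def2-SVP in the gas phase. The finished ring brings a reaction energy of -91.0 kcal/mol at PBE0-D3(BJ)/def2-TZVP//B3LYP-D3(BJ)/def2-SVP in the gas phase, in electronic energy, between the separate, relaxed molecules of the two sides.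

That leaves the height of the climb itself, the first thing you asked about. With the saddle point and the minima on both sides kept as optimised at B3LYP-D3(BJ)/def2-SVP, the barrier in electronic energy above the separated molecules in the gas phase comes to 3.6 kcal/mol at B3LYP-D3(BJ)/def2-TZVP, 6.6 kcal/mol at ωB97M-V/def2-TZVP and 2.6 kcal/mol at PBE0-D3(BJ)/def2-TZVP. The blind forecast of 15.0 kcal/mol for the barrier in electronic energy above the separated molecules at PBE0-D3(BJ)/def2-TZVP//B3LYP-D3(BJ)/def2-SVP in the gas phase was 12.4 kcal/mol too high.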